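`C/[N+:8]([O-:1])=[CH:3]/C1CC1.N#CC[CH:6]=[CH2:4]`

Student: How high is the barrier of this cycloaddition, and how does the number depend on the level at which it is evaluated?

Tutor: Let us begin with the bonds. Two new bonds are needed: C3-C4 forms, and O1-C6 forms. Read the partners as drawn. In `C/[N+:8]([O-:1])=[CH:3]/C1CC1` the oxygen O1 carries a formal negative charge and N8 a formal positive one; N8 is double-bonded to C3, which bears a cyclopropyl group. In `N#CC[CH:6]=[CH2:4]` the double bond lies between C6 and the methylene end C4, and C6 carries the methylene group that leads to the cyano group. When both new bonds are closed, C3-N8 drops to a single bond and C4-C6 drops to a single bond. The result is `C[N:8]1[O:1][C@@H:6](CC#N)[CH2:4][C@H:3]1C1CC1`, whose ring is made of N8, O1, C6, C4 and C3, a five-membered ring, and the formal charges on O1 and N8 are gone. The saddle point that was located has the exo shape.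

Now the question needs an energy, and an energy needs a convention. Here energies are given in electronic energy at B3LYP-D3(BJ)/def2-SVP in the gas phase, unless something else is named, and a barrier is counted from the separated molecules. The saddle point and the minima on both sides were optimised at that level; every other level named below is a single point on those same structures.

What does the geometry's own level say about the climb? The calculation finds a barrier in electronic energy above the separated molecules at B3LYP-D3(BJ)/def2-SVP in the gas phase that comes to 4.6 kcal/mol. For the whole step it comes to a reaction energy of -33.3 kcal/mol in electronic energy between the separate, relaxed molecules of the two sides at B3LYP-D3(BJ)/def2-SVP in the gas phase.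

What do the other levels give for the same step? Take them one by one. The next level yields a barrier in electronic energy above the separated molecules at PBE0-D3(BJ)/def2-TZVP//B3LYP-D3(BJ)/def2-SVP in the gas phase that comes to 8.4 kcal/mol. Against the starting level, in electronic energy in the gas phase, the change from B3LYP-D3(BJ)/def2-SVP to PBE0-D3(BJ)/def2-TZVP//B3LYP-D3(BJ)/def2-SVP raises the barrier, counted from the separated molecules, by 3.8 kcal/mol. The product side comes out with a reaction energy of -34.9 kcal/mol in electronic energy between the separate, relaxed molecules of the two sides at PBE0-D3(BJ)/def2-TZVP//B3LYP-D3(BJ)/def2-SVP in the gas phase.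

Then come the three range-separated levels. One of them has a barrier in electronic energy above the separated molecules at ωB97M-V/def2-TZVP//B3LYP-D3(BJ)/def2-SVP in the gas phase that comes to 9.8 kcal/mol. As for the difference, in electronic energy in the gas phase, the change from B3LYP-D3(BJ)/def2-SVP to ωB97M-V/def2-TZVP//B3LYP-D3(BJ)/def2-SVP raises the barrier, counted from the separated molecules, by 5.2 kcal/mol. Beside it stands a reaction energy of -37.2 kcal/mol in electronic energy between the separate, relaxed molecules of the two sides at ωB97M-V/def2-TZVP//B3LYP-D3(BJ)/def2-SVP in the gas phase.

The last two share a functional and differ in basis set. With one basis set we get a barrier in electronic energy above the separated molecules at ωB97X-D/6-311+G(d,p)//B3LYP-D3(BJ)/def2-SVP in the gas phase that comes to 10.1 kcal/mol. Here in electronic energy in the gas phase, the change from B3LYP-D3(BJ)/def2-SVP to ωB97X-D/6-311+G(d,p)//B3LYP-D3(BJ)/def2-SVP raises the barrier, counted from the separated molecules, by 5.4 kcal/mol. With the other basis set the result is a barrier in electronic energy above the separated molecules at ωB97X-D/def2-TZVP//B3LYP-D3(BJ)/def2-SVP in the gas phase that comes to 12.1 kcal/mol. For this one, in electronic energy in the gas phase, the change from B3LYP-D3(BJ)/def2-SVP to ωB97X-D/def2-TZVP//B3LYP-D3(BJ)/def2-SVP raises the barrier, counted from the separated molecules, by 7.5 kcal/mol.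

So whenever you quote a barrier for this step, quote its level with it; for the two reaction energies still missing, the computed values are a reaction energy of -35.6 kcal/mol in electronic energy between the separate, relaxed molecules of the two sides at ωB97X-D/6-311+G(d,p)//B3LYP-D3(BJ)/def2-SVP in the gas phase and a reaction energy of -33.9 kcal/mol in electronic energy between the separate, relaxed molecules of the two sides at ωB97X-D/def2-TZVP//B3LYP-D3(BJ)/def2-SVP in the gas phase.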